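The forecaster could see no number of the calculation. It could see the structures, the bonds that change, the level and the medium. The reaction as drawn is `C[CH3:8].O=[C:4](O)[OH:2]>>C[CH2:8][C:4](=O)O.[OH2:2]`. Partner A is `C[CH3:8]`, which bears H8 and C8, and partner B is `O=[C:4](O)[OH:2]`, which bears O2 and C4.

Which bonds must change? Two bonds form and two break: C8-C4 forms, H8-O2 forms, C8-H8 breaks and C4-O2 breaks. C8 is one carbon of ethane and carries a methyl group. C4 carries a carbonyl oxygen, a second hydroxyl group and the hydroxyl oxygen O2. The reacting atoms C8, H8, O2 and C4 form a ring of four atoms in the transition state.

How high should the climb be? The forecaster reasoned that nothing in the system would activate ethane. The carbon-hydrogen bond at C8 was expected to be strong and unpolarized, with only a methyl group beside it to offer any stabilization. The forecaster argued that a four-center arrangement should force an awkward geometry on the migrating hydrogen and should demand the loosening of two strong bonds at once. From these points it inferred its figure for the barrier.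

Where on the path should the transition state sit? The forecaster judged the energy change to be close to neutral. It reasoned that the new acid and water should roughly balance the reactants. It concluded that the transition state would be central. The new C8-C4 should still be long there, and C8-H8 should be stretched but unbroken.

How high is the climb? The level is ωB97M-V/def2-TZVP//B3LYP-D3(BJ)/def2-SVP in the gas phase and the energies are given in electronic energy, unless something else is named; a barrier is counted from the separated molecules. The calculation gives a barrier in electronic energy above the separated molecules at ωB97M-V/def2-TZVP//B3LYP-D3(BJ)/def2-SVP in the gas phase that comes to 85.1 kcal/mol. The blind forecast of 78.0 kcal/mol for the barrier in electronic energy above the separated molecules at ωB97M-V/def2-TZVP//B3LYP-D3(BJ)/def2-SVP in the gas phase lies 7.1 kcal/mol under the calculated value. The overall change carries a reaction energy of 4.5 kcal/mol in electronic energy between the separate, relaxed molecules of the two sides at ωB97M-V/def2-TZVP//B3LYP-D3(BJ)/def2-SVP in the gas phase.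

What do the bonds look like at the top? The path runs in one stage, with a single imaginary frequency of 1648i cm-1. For the link between the two partners, the computed structures have a C8-C4 distance of 1.52 Å at the product end of the path and a C8-C4 distance of 2.01 Å at the transition state. The forecast of 2.05 Å for C8-C4 is 0.04 Å longer than the calculated value and counts as a hit. For the hydrogen in transit, the calculation has a C8-H8 distance of 1.10 Å at the reactant end of the path and a C8-H8 distance of 1.37 Å at the transition state. The forecast of 1.40 Å for C8-H8 is 0.03 Å longer than the calculated value and counts as a hit. The other two bonds stand at an H8-O2 distance of 1.25 Å and a C4-O2 distance of 1.79 Å. Beside these stand an H8-O2 distance of 0.97 Å at the product end of the path and a C4-O2 distance of 1.35 Å at the reactant end of the path.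

Which atoms carry the motion over the top? C8-H8 makes up 52% of the stretching of the four forming and breaking bonds in the imaginary mode, and H8-O2 makes up 46% of the stretching of the four forming and breaking bonds in the imaginary mode. C8-C4 makes up 1% of the stretching of the four forming and breaking bonds in the imaginary mode, and C4-O2 makes up 1% of the stretching of the four forming and breaking bonds in the imaginary mode.

How does charge move between the partners? The bond orders are of Wiberg's kind, in the IAO basis and the charges are IAO charges, at B3LYP-D3(BJ)/def2-SVP. Partner A has given up 0.18 e of charge at the transition state, and partner B has taken up 0.18 e of charge at the transition state. Charge on the migrating atom runs from 0.12 e on H8 at the reactant end of the path to 0.30 e on H8 at the transition state. The oxygen that receives it runs from -0.49 e on O2 at the reactant end of the path to -0.64 e on O2 at the transition state. As for the frontier orbitals, the gap from the HOMO of partner A to the LUMO of partner B at B3LYP-D3(BJ)/def2-SVP, 10.1 eV, and the gap from the HOMO of partner B to the LUMO of partner A at B3LYP-D3(BJ)/def2-SVP, 9.9 eV, are about the same.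

How far has each bond come? The bond order of C8-C4 at the transition state, 0.39, and that of H8-O2, 0.38, are about the same, and the bond order of C4-O2 at the transition state, 0.45, is larger than that of C8-H8, 0.36. C8-C4 has covered 40% of the way to its product bond order at the transition state, and C8-H8 has covered 63% of the way to its product bond order. H8-O2 has covered 42% of the way to its product bond order, and C4-O2 has covered 57% of the way to its product bond order. At the transition state, C8-C4 is less advanced than C8-H8. The four forming and breaking bonds have made 50% of their change in bond order on average at the transition state. The blind forecast that the transition state would be central holds: this is a central transition state.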